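`CC(C)[C:7](=O)[O:6]/[CH:8]=[N:1]/C`

Bonds to make and break: N1-C7 forms and O6-C7 breaks, in `CC(C)[C:7](=O)[O:6]/[CH:8]=[N:1]/C>>CC(C)[C:7](=O)[N:1](C)[CH:8]=[O:6]`. The step drawn here, read from left to right, is a Mumm rearrangement. The reactant is an open chain with an acyl carbon, C7, that carries a doubly bonded oxygen, an isopropyl group and O6. O6 links C7 to C8, a carbon bearing one hydrogen and a double bond to N1, and N1 carries a methyl group. The product is an imide, with C7, C8 and the methyl group all on N1. C8-O6 rises to a double bond, which makes a formyl group out of C8, and C8-N1 drops to a single bond. O6 ends as the formyl oxygen, and the two sides are isomers, with the same atoms on each. The geometries are those optimised in the gas phase, and a solvent model enters by single-point energies on them; all barriers rest on electronic energies from B3LYP-D3(BJ)/def2-SVP; each barrier stands above the reactant at its lowest located minimum. For this step a barrier of 18.3 kcal/mol in a conductor-like polarizable continuum model of acetonitrile stands beside one of 18.1 kcal/mol in the SMD (solvation model based on density) continuum model of acetonitrile, and the shift is -0.2 kcal/mol. With 155 steps of this class counted, the median of the shifts is -0.5 kcal/mol, and -0.8 kcal/mol to -0.3 kcal/mol is the span of eight in ten; this step belongs to those counted and lies above that span. When a further step of the class is taken up, the class's rule gives that step's barrier in the SMD model of acetonitrile as the one in the conductor-like model of acetonitrile less 0.5 kcal/mol; the margin that goes with the estimate is 0.3 kcal/mol, the farthest that the span runs from its median; the margin tells how well the one model's barrier can stand in for the other's, nothing on either model's accuracy; at 0.3 kcal/mol the margin is over half of the median's 0.5 kcal/mol: the rule says which way the barrier shifts rather than how far. On the present step 18.3 kcal/mol less 0.5 kcal/mol comes out at 17.8 kcal/mol; computed in the SMD model of acetonitrile, the barrier is 18.1 kcal/mol, so that 0.3 kcal/mol lies between the two, inside the margin; had nothing been taken off, only 0.2 kcal/mol would lie between the two: this step is served better without the rule; the margin goes by the span's longer side, so a step past the end that lies nearer the median may still be inside it.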